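`O=[C:1]1[CH2:2][C@@:5](c2cccnc2)(C(F)(F)F)[O:9]1`

The bonds in question are C2-C1, C5-O9, C2-C5 and O9-C1, and they sit in this reaction: `O=[C:1]1[CH2:2][C@@:5](c2cccnc2)(C(F)(F)F)[O:9]1>>O=[C:1]=[O:9].FC(F)(F)[C:5](c1cccnc1)=[CH2:2]`. The step drawn here, read from left to right, is a loss of carbon dioxide from a beta-lactone ([2+2] cycloreversion to an alkene). The starting material `O=[C:1]1[CH2:2][C@@:5](c2cccnc2)(C(F)(F)F)[O:9]1` is a single molecule, and it holds a four-membered ring of three carbons and one oxygen. Going round that ring, the atoms run C1, C2, C5 and O9, and O9 closes back onto C1. C1 is the carbonyl carbon of the lactone: it carries a double bond to an unlabelled oxygen outside the ring, and that double bond stays in place through the step. O9 is the ring oxygen, bonded to C1 and C5. C2 is a methylene carbon with two hydrogens, bonded to C1 and C5. C5 bears no hydrogen. Its four bonds go to C2, to O9, to a trifluoromethyl group and to a pyridine ring, which is joined through a carbon that has one ring carbon between it and the ring nitrogen. C5 is the one stereocentre of the molecule. Neither the pyridine ring nor the trifluoromethyl group has a bond among those that change. C2-C1 breaks, and C5-O9 breaks, which opens the ring at two opposite sides. The two ring bonds that remain, C2-C5 and O9-C1, each rise to a double bond. C1 now bears two oxygens, each by a double bond, as carbon dioxide `O=C=O`. The other product is the alkene `[CH2:2]=[C:5](c1cccnc1)C(F)(F)F`, in which C2 is a methylene end, and C5, now a stereocentre no longer, bears the trifluoromethyl group and the pyridine ring on the new double bond. Electronic energies in the gas phase, barriers from the reactant at its lowest located minimum; both levels on geometries from B3LYP-D3(BJ)/def2-SVP. This step's barrier is 45.8 kcal/mol at M06-2X/def2-TZVP and 45.0 kcal/mol at ωB97M-V/def2-TZVP: it moves by -0.8 kcal/mol. Eight of ten of the 167 steps of its class computed alike show a move between -1.2 kcal/mol and 0.0 kcal/mol, with a median of -0.6 kcal/mol: this step lies inside that span. What to allow for on a next step of this class computed alike: 0.6 kcal/mol around the barrier at M06-2X/def2-TZVP with the class's median added, as in eight of ten or more of these steps. For this step the sum is 45.2 kcal/mol and the barrier at ωB97M-V/def2-TZVP 45.0 kcal/mol: 0.2 kcal/mol apart, within the allowance; taken as it is, the barrier at M06-2X/def2-TZVP misses that at ωB97M-V/def2-TZVP by 0.8 kcal/mol; this step is one of the 167 steps counted.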